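`COC(OC)[C@H:5]1[CH2:6][C:2](C(F)(F)F)=[N:9]1`

The drawing starts from a ring of four atoms. C5 carries a hydrogen and the dimethoxymethyl group. Its neighbour C6 is a methylene carbon, and C2, bonded to C6, carries the trifluoromethyl group and a double bond to N9. N9 is bonded to C5 as well.

The step as drawn is `COC(OC)[C@H:5]1[CH2:6][C:2](C(F)(F)F)=[N:9]1>>COC(OC)/[CH:5]=[N:9]/[C:2](C(F)(F)F)=[CH2:6]`. The step drawn here, read from left to right, is a four-electron ring opening of a 1-azetine. Reading the two sides against each other, C6-C5 breaks, C6-C2 rises to a double bond, N9-C5 rises to a double bond and C2-N9 drops to a single bond. The chain on the right carries the dimethoxymethyl group on C5 and the trifluoromethyl group on C2.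

How high is the saddle point between these two ends, and how many numbers can stand for that one height? What follows is electronic energy at ωB97M-V/def2-TZVP on geometries from B3LYP-D3(BJ)/def2-SVP in the gas phase wherever nothing else is named, with each barrier counted from the reactant at its lowest located minimum. For the ring to open, the calculation finds a barrier in electronic energy above the reactant at its lowest located minimum at ωB97M-V/def2-TZVP//B3LYP-D3(BJ)/def2-SVP in the gas phase that comes to 37.8 kcal/mol.

What do the vibrations do to this number? The zero-point correction brings a barrier in electronic energy with zero-point energy above the reactant at its lowest located minimum at ωB97M-V/def2-TZVP//B3LYP-D3(BJ)/def2-SVP in the gas phase that comes to 35.9 kcal/mol. As enthalpy, the step has a barrier in enthalpy above the reactant at its lowest located minimum at ωB97M-V/def2-TZVP//B3LYP-D3(BJ)/def2-SVP in the gas phase that comes to 35.9 kcal/mol. As free energy, it has a barrier in free energy (harmonic, 1 atm) above the reactant at its lowest located minimum at ωB97M-V/def2-TZVP//B3LYP-D3(BJ)/def2-SVP in the gas phase that comes to 35.4 kcal/mol.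

Does the standard state move the free energy? The other standard state gives a barrier in free energy (harmonic, 1 M) above the reactant at its lowest located minimum at ωB97M-V/def2-TZVP//B3LYP-D3(BJ)/def2-SVP in the gas phase that comes to 35.4 kcal/mol.

And the softest vibrations? The treatment of low modes after Grimme gives each vibration an entropy between that of a harmonic oscillator and that of a free rotor, closer to the rotor the softer the vibration, while zero-point energy and enthalpy stay harmonic. That treatment brings a barrier in free energy (low modes after Grimme, 1 atm) above the reactant at its lowest located minimum at ωB97M-V/def2-TZVP//B3LYP-D3(BJ)/def2-SVP in the gas phase that comes to 35.6 kcal/mol. With the other standard state, the step has a barrier in free energy (low modes after Grimme, 1 M) above the reactant at its lowest located minimum at ωB97M-V/def2-TZVP//B3LYP-D3(BJ)/def2-SVP in the gas phase that comes to 35.6 kcal/mol.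

The same comparison can also be made on the level that produced the geometries. There, going from electronic energy to free energy (harmonic, 1 atm) at B3LYP-D3(BJ)/def2-SVP in the gas phase lowers the barrier, counted from the reactant at its lowest located minimum, by 2.4 kcal/mol. For the low-mode treatment, going from electronic energy to free energy (low modes after Grimme, 1 atm) at B3LYP-D3(BJ)/def2-SVP in the gas phase lowers the barrier, counted from the reactant at its lowest located minimum, by 2.2 kcal/mol.

What happens if the geometries stay and the method changes? With the saddle point and the minima on both sides kept as optimised at B3LYP-D3(BJ)/def2-SVP, the barrier in electronic energy above the reactant at its lowest located minimum in the gas phase comes to 35.4 kcal/mol at B3LYP-D3(BJ)/def2-SVP, 35.7 kcal/mol at B3LYP/6-31G(d), 37.3 kcal/mol at M06-2X/6-311+G(d,p), 38.8 kcal/mol at ωB97X-D/6-311+G(d,p) and 37.8 kcal/mol at ωB97M-V/def2-TZVP.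

Each of these can be set against the level of the geometries. To begin with, going from B3LYP-D3(BJ)/def2-SVP to B3LYP/6-31G(d)//B3LYP-D3(BJ)/def2-SVP, in electronic energy in the gas phase, moves the barrier, counted from the reactant at its lowest located minimum, by 0.3 kcal/mol, which counts as about the same. Next, going from B3LYP-D3(BJ)/def2-SVP to M06-2X/6-311+G(d,p)//B3LYP-D3(BJ)/def2-SVP, in electronic energy in the gas phase, raises the barrier, counted from the reactant at its lowest located minimum, by 1.9 kcal/mol. Then, going from B3LYP-D3(BJ)/def2-SVP to ωB97X-D/6-311+G(d,p)//B3LYP-D3(BJ)/def2-SVP, in electronic energy in the gas phase, raises the barrier, counted from the reactant at its lowest located minimum, by 3.4 kcal/mol.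

Where does the step lead? The path shows a reaction energy of -7.9 kcal/mol in electronic energy between the minima at the two ends of the path at B3LYP-D3(BJ)/def2-SVP in the gas phase. The ring opening shows a reaction energy of -4.6 kcal/mol in electronic energy between the minima at the two ends of the path at ωB97M-V/def2-TZVP//B3LYP-D3(BJ)/def2-SVP in the gas phase.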